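`O=c1o[cH:7][c:6](C(F)(F)F)[cH:1][cH:8]1.CO[C:5]#[CH:9]>>CO[C:5]1=[CH:9][C@@H:7]2OC(=O)[C@H:8]1[CH:1]=[C:6]2C(F)(F)F`

`O=c1o[cH:7][c:6](-c2ccccc2)[cH:1][cH:8]1.CO[C:5]#[CH:9]>>CO[C:5]1=[CH:9][C@H:7]2OC(=O)[C@@H:8]1[CH:1]=[C:6]2c1ccccc1`

Each of the two reactions drawn here, read from left to right, is a Diels-Alder reaction of a 2-pyrone with an alkyne.

Both reactions use the same alkyne, with a methoxy group on C5 and a hydrogen on C9. Both also use the same pyrone core, a six-membered lactone ring. Going round that ring from the ring oxygen, you meet C7, C6, C1, C8 and then the carbonyl carbon, which closes back to the oxygen.

In the trifluoromethyl member and the phenyl member alike, the alkyne joins the two ends of the diene, C7 and C8. Two new bonds form: C8-C5 and C7-C9. The methoxy-bearing carbon therefore ends up on the atom beside the carbonyl carbon, and the alkyne's hydrogen-bearing carbon on the atom beside the ring oxygen. No connection between two atoms is lost in either reaction. C5-C9 goes from a triple to a double bond, C8-C1 and C6-C7 drop to single bonds, and C1-C6 rises to a double bond.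

The two members differ in one group, the one on C6: a trifluoromethyl group in the trifluoromethyl member, a phenyl ring in the phenyl member. C6 forms no new bond to the alkyne. It sits right next to C7, which does, and C1 stands between it and C8.

Each product is a bridged bicyclic lactone with C7 and C8 as the bridgehead carbons. Three bridges link them: the ring oxygen with the carbonyl carbon; C9 and C5, joined by a double bond, with the methoxy group on C5; and C6 and C1, joined by a double bond, with the varied group on C6.

Which barrier is the lower is said only for gaps over 1.0 kcal/mol; electronic energy and the level B3LYP-D3(BJ)/def2-SVP hold for every barrier here; each structure is the one optimised in the gas phase, and the solvent model is laid on it by a single point; the zero of both barriers is the separated molecules.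

In the gas phase, the trifluoromethyl member has a barrier of 14.8 kcal/mol and the phenyl member one of 16.8 kcal/mol: the trifluoromethyl member has the lower one, by 2.0 kcal/mol.

The barriers in a conductor-like polarizable continuum model of acetonitrile are 15.6 kcal/mol for the trifluoromethyl member and 17.9 kcal/mol for the phenyl member: the trifluoromethyl member has the lower one, by 2.3 kcal/mol.

Set against the gas phase, the conductor-like model of acetonitrile moves the trifluoromethyl member's barrier by +0.8 kcal/mol and the phenyl member's by +1.1 kcal/mol; the gap between the two, counted as the phenyl member's barrier less the trifluoromethyl member's, changes from +2.0 kcal/mol to +2.3 kcal/mol, by 0.3 kcal/mol.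

Across 533 counted pairs of 315 reactions in this class, the median size of a barrier's move is 1.2 kcal/mol, that of a gap's move 0.5 kcal/mol; 0.9 kcal/mol or less holds for eight of ten gaps; the order that is called in the gas phase, in 344 pairs, stands in the conductor-like model of acetonitrile in 308, is turned round in none and is too close to call in 36; this pair is among those counted.

With a further pair of the class in view, the gap in the conductor-like model of acetonitrile is estimated as the gap in the gas phase, plus or minus 0.9 kcal/mol in eight cases of ten; a barrier by itself moves by 1.2 kcal/mol in the median, at least twice as far as a gap (0.5 kcal/mol); what is counted is how the change of medium carries through a pair, not the error of the continuum model.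

With 0.3 kcal/mol, the move of this pair's gap lies within the 0.9 kcal/mol that eight of ten keep; the order of the two holds, with the trifluoromethyl member the lower in the gas phase as in the conductor-like model of acetonitrile.

How often such an estimate holds was counted on some computed cases of the class; for further cases it may hold less often.

On the same geometries the more reliable ωB97M-V/def2-TZVP gives gas-phase barriers of 21.6 kcal/mol for the trifluoromethyl member and 20.6 kcal/mol for the phenyl member. By those values the two barriers are too close to rank. In acetonitrile, by the same solvent shifts as above, they become 22.4 kcal/mol for the trifluoromethyl member and 21.7 kcal/mol for the phenyl member, so there the two barriers are too close to rank.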